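Start with the drawing: `Br[c:5]1o[cH:9][cH:1][cH:6]1.Fc1cccc([CH:7]=[O:4])c1>>Fc1cccc([C@H:7]2[C@@:5]3(Br)O[C@H:9]([CH:1]=[CH:6]3)[O:4]2)c1`. You can read the reacting atoms straight off it. In `Br[c:5]1o[cH:9][cH:1][cH:6]1` the bromine sits on C5, and C5 and C9 are the two ring carbons joined to the ring oxygen. In `Fc1cccc([CH:7]=[O:4])c1` the aldehyde carbon C7 carries O4, a hydrogen and the aryl ring, here a 3-fluorophenyl group with its fluorine at the meta position. Two bonds form: C5-C7 and C9-O4. In the same step C6-C1 rises to a double bond, while C5-C6, C1-C9 and C7-O4 each drop to a single bond.

What is changed? The second member starts from `Clc1ccccc1[CH:7]=[O:4]`, and its 2-chlorophenyl group has the chlorine on the ring carbon next to the one bound to C7. So the varied group stands directly on an atom that takes on a new bond, and the halogen is one ring position away from that link in this member.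

What would you expect from the structures alone? The meta fluorine should withdraw electrons only from a distance. The forecaster reasoned that the ortho chlorine would withdraw more strongly from close by. It thought the chlorine would also twist the aryl ring out of the carbonyl plane and leave C7 more reactive toward the furan, but it was mistaken about the twist, as this aldehyde prefers to lie flat, with its oxygen turned away from the chlorine. The chlorine's place near the forming bond should carry a penalty, but the forecaster judged that the electronic activation would outweigh it. It expected the 2-chlorophenyl member to have the lower barrier, and it guessed a figure for the gap.

What follows is electronic energy at ωB97M-V/def2-TZVP on geometries from B3LYP-D3(BJ)/def2-SVP in the gas phase, with each barrier counted from the separated molecules, wherever nothing else is named. On the barriers of the two members, the blind forecast that the 2-chlorophenyl member would have the lower barrier holds: the barrier in electronic energy above the separated molecules at ωB97M-V/def2-TZVP//B3LYP-D3(BJ)/def2-SVP in the gas phase for the 2-chlorophenyl member, 23.3 kcal/mol, is lower than that for the 3-fluorophenyl member, 24.6 kcal/mol. The blind forecast of 1.2 kcal/mol for the gap by which the 2-chlorophenyl member would lie below the other, both barriers taken in electronic energy above the separated molecules at ωB97M-V/def2-TZVP//B3LYP-D3(BJ)/def2-SVP in the gas phase, came out 0.1 kcal/mol too small, which counts as a hit. Side by side, the barrier in electronic energy above the separated molecules at ωB97M-V/def2-TZVP//B3LYP-D3(BJ)/def2-SVP in the gas phase of the 3-fluorophenyl member lies 1.3 kcal/mol above that of the 2-chlorophenyl member.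

Now go to the transition states. Both are exo, with the reacting atoms in a ring of six. The varied group sits on C7. The bond to ask about next is C5-C7, and then C9-O4. By bond order is meant the Wiberg bond order in the IAO basis, at B3LYP-D3(BJ)/def2-SVP. The two members are about the same in the C5-C7 distance, the C9-O4 distance, the mean share of their change in bond order that the two forming bonds have made and the synchronicity, all at the transition state. And within one member? At the transition state of the 2-chlorophenyl member, C5-C7 and C9-O4 are about equally far along. Where on the path do these saddle points stand? The transition state is central in both members.

Where does the step end? The reaction energy in electronic energy between the separate, relaxed molecules of the two sides at ωB97M-V/def2-TZVP//B3LYP-D3(BJ)/def2-SVP in the gas phase for the 2-chlorophenyl member, 0.2 kcal/mol, is lower than that for the 3-fluorophenyl member, 1.7 kcal/mol.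

Finally, take the two barriers at the level of the geometries: the barrier in electronic energy above the separated molecules at B3LYP-D3(BJ)/def2-SVP in the gas phase for the 3-fluorophenyl member, 23.9 kcal/mol, is higher than that for the 2-chlorophenyl member, 22.5 kcal/mol.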